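The forecaster looked at two molecules and thought of one as a dipole and the other as its dipolarophile. The step as drawn is `C/[C:5](CC#N)=[S+:8]\[O-:3].FC(F)(F)[C:7]#[CH:1]>>C[C@:5]1(CC#N)[S:8][O:3][CH:1]=[C:7]1C(F)(F)F`. The step drawn here, read from left to right, is a 1,3-dipolar cycloaddition of a sulfine (a thiocarbonyl oxide) to an alkyne. In this case, partner A is `C/[C:5](CC#N)=[S+:8]\[O-:3]`, which bears O3, C5 and S8, and partner B is `[CH:1]#[C:7]C(F)(F)F`, which bears C1 and C7.

The structures settle several points before any calculation. C5 carries a methyl group and a cyanomethyl group and is doubly bonded to S8, which carries O3. In the formal charges, S8 is positive and O3 is negative. C7 carries the trifluoromethyl group and is triply bonded to C1, which carries hydrogen. C5-C7 and O3-C1 are the new bonds, and the product is a ring of five atoms: C5, S8, O3, C1 and C7.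

The forecaster reasoned that the negative O3 would be the nucleophilic end of partner A. It reasoned that C1 would be the electrophilic end of partner B because the trifluoromethyl group on C7 should pull electron density toward itself. The forecaster judged that bringing C5 and C7 together would be the harder part because each of these carbons carries substituents. It concluded that C5-C7 should stay the longer of the two distances at the transition state. The forecaster judged the sulfine a modest dipole and the alkyne a moderate partner for it. It expected the trifluoromethyl alkyne to suit the oxygen end well, and that pairing should ease the barrier. The forecaster expected ring formation to be strongly exothermic. It reasoned that this should push the transition state toward the reactant side with the ring still open. It concluded that the transition state should be early.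

The optimised structure comes next. Between the two carbon termini, the calculation has C5-C7 at 2.37 Å at the transition state. The forecast of 2.35 Å for C5-C7 was 0.02 Å too short, which counts as a hit. Across the other forming contact, the same structure has O3-C1 at 2.01 Å. The forecast of 2.05 Å for O3-C1 was 0.04 Å too long, which counts as a hit. For scale, the calculation sets beside these C5-C7 at 1.52 Å at the product end of the path and O3-C1 at 1.34 Å.

Distances alone leave open how much bonding exists at the saddle point, and bond orders address that question. Throughout what comes next, the charges are IAO charges and the bond orders are of Wiberg's kind, in the IAO basis, at B3LYP-D3(BJ)/def2-SVP. For the two new contacts, the structure carries a C5-C7 bond order of 0.28 at the transition state and an O3-C1 bond order of 0.37. The bonds already present in the partners appear with a C5-S8 bond order of 1.35, a C7-C1 bond order of 2.45 and an S8-O3 bond order of 1.14. Along the path the bonds change in one stage. Measured on its own scale, C5-C7 stands at 28% of its change in bond order at the transition state, and O3-C1 stands at 31% of its change in bond order. The two forming bonds have made 29% of their change in bond order on average. The blind forecast that the transition state would be early holds: the saddle point is early.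

The separate partners supply the remaining context. For the frontier orbitals of the sulfine, the calculation places the HOMO of partner A at -7.1 eV at B3LYP-D3(BJ)/def2-SVP and the LUMO of partner A at -2.4 eV at B3LYP-D3(BJ)/def2-SVP. The alkyne has the HOMO of partner B at -8.9 eV at B3LYP-D3(BJ)/def2-SVP and the LUMO of partner B at -0.3 eV at B3LYP-D3(BJ)/def2-SVP. Between the two possible pairings, the gap from the HOMO of partner A to the LUMO of partner B at B3LYP-D3(BJ)/def2-SVP, 6.8 eV, is larger than the gap from the HOMO of partner B to the LUMO of partner A at B3LYP-D3(BJ)/def2-SVP, 6.4 eV.

Energies are the final question. From here on, energies are given in electronic energy at ωB97M-V/def2-TZVP//B3LYP-D3(BJ)/def2-SVP in the gas phase, unless something else is named, and a barrier is counted from the separated molecules. Reaching the saddle geometry has a cost for both molecules, and the electronic distortion energy of partner B at B3LYP-D3(BJ)/def2-SVP in the gas phase, 11.5 kcal/mol, is smaller than that of partner A, 14.7 kcal/mol. Against that cost stands an electronic interaction energy of -17.0 kcal/mol between the two distorted partners at the transition state at B3LYP-D3(BJ)/def2-SVP in the gas phase. Across the whole step, the calculation arrives at a reaction energy in electronic energy between the separate, relaxed molecules of the two sides at ωB97M-V/def2-TZVP//B3LYP-D3(BJ)/def2-SVP in the gas phase that comes to -57.4 kcal/mol.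

The climb itself appears in two forms. One of them is a barrier in electronic energy above the separated molecules at B3LYP-D3(BJ)/def2-SVP in the gas phase that comes to 9.3 kcal/mol. The value that carries the comparison is a barrier in electronic energy above the separated molecules at ωB97M-V/def2-TZVP//B3LYP-D3(BJ)/def2-SVP in the gas phase that comes to 19.9 kcal/mol. The blind forecast of 17.0 kcal/mol for the barrier in electronic energy above the separated molecules at ωB97M-V/def2-TZVP//B3LYP-D3(BJ)/def2-SVP in the gas phase was 2.9 kcal/mol too low.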